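A: The forecaster could see the structures, the bonds that change, the level and the medium. It could see no number of the calculation.

B: Then start with the structures.

A: The step as drawn is `CC[C:3](=O)[O:1]/[C:7](C)=[N:4]/c1ccc(C)cc1>>CC[C:3](=O)[N:4](c1ccc(C)cc1)[C:7](C)=[O:1]`.

B: Read it for me.

A: On the left, C3 is a carbonyl carbon with an ethyl group, and it is bound to O1. O1 is bound to C7, which bears a methyl group and a double bond to N4. N4 carries the aryl ring with its para methyl group. On the right, N4 carries C3, C7 and that ring, and C7 bears a double bond to O1. So N4-C3 forms and O1-C3 breaks, C7-O1 rises to a double bond and C7-N4 drops to a single bond.

B: Does the step have a name?

A: As drawn, from left to right, this step is a Mumm rearrangement.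

B: What did the forecaster make of it?

A: The forecaster reasoned that the lone pair of N4 lay on the same side of the double bond as O1 and pointed toward C3. The forecaster pictured a cyclic transition state through N4, C3, O1 and C7.

B: Would that come for free?

A: The forecaster thought the angles at C3 and N4 would be forced away from their preferred values. It reasoned that the aryl ring would keep N4 nucleophilic but would also delocalise its lone pair. The ethyl group on C3 should stand little in the way of N4.

B: And the pull toward the product?

A: The forecaster judged the imide considerably more stable than the imidate ester. The forecaster concluded that this pull and the cost of the cyclic geometry would balance out at a barrier typical of such a shift.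

B: What about the geometry of the saddle point?

A: The forecaster expected N4-C3 to be somewhat shorter than a loose approach and O1-C3 to be already stretched. The forecaster also expected a central transition state.

B: Now the calculation. How high is the pass?

A: Here the level is ωB97M-V/def2-TZVP//B3LYP-D3(BJ)/def2-SVP in the gas phase, energies are told in electronic energy and a barrier is measured from the reactant at its lowest located minimum, save where something else is named. On the geometries optimised at B3LYP-D3(BJ)/def2-SVP, the saddle point's and those of the minima on both sides, the barrier in electronic energy above the reactant at its lowest located minimum in the gas phase comes to 17.2 kcal/mol at B3LYP-D3(BJ)/def2-SVP, 17.0 kcal/mol at B3LYP-D3(BJ)/6-31G(d), 22.3 kcal/mol at M06-2X/6-31G(d), 22.1 kcal/mol at M06-2X/def2-TZVP and 19.6 kcal/mol at ωB97M-V/def2-TZVP. The blind forecast of 32.0 kcal/mol for the barrier in electronic energy above the reactant at its lowest located minimum at ωB97M-V/def2-TZVP//B3LYP-D3(BJ)/def2-SVP in the gas phase lies 12.4 kcal/mol over the calculated value.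

B: What does a continuum around the molecule do?

A: The barrier, counted from the reactant at its lowest located minimum, moves by 0.7 kcal/mol on the way from the gas phase into a conductor-like polarizable continuum model of acetonitrile, at B3LYP-D3(BJ)/def2-SVP, in electronic energy: the two values count as about the same. The barrier, counted from the reactant at its lowest located minimum, falls by 1.1 kcal/mol on the way from the gas phase into the SMD (solvation model based on density) continuum model of acetonitrile, at B3LYP-D3(BJ)/def2-SVP, in electronic energy. For the other medium, the barrier, counted from the reactant at its lowest located minimum, moves by 0.3 kcal/mol on the way from the gas phase into a conductor-like polarizable continuum model of toluene, at B3LYP-D3(BJ)/def2-SVP, in electronic energy: the two values count as about the same. The barrier, counted from the reactant at its lowest located minimum, falls by 1.3 kcal/mol on the way from the gas phase into the SMD (solvation model based on density) continuum model of toluene, at B3LYP-D3(BJ)/def2-SVP, in electronic energy.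

B: And the step as a whole?

A: The calculation arrives at a reaction energy that comes to -12.5 kcal/mol between the reactant and the product, each at its lowest located minimum, in electronic energy at ωB97M-V/def2-TZVP//B3LYP-D3(BJ)/def2-SVP in the gas phase.

B: On to the new bond.

A: The product has N4-C3 measuring 1.43 Å at the product end of the path, and the optimised saddle point has N4-C3 measuring 1.90 Å at the transition state. The forecast of 1.80 Å for N4-C3 is 0.10 Å shorter than the calculated value and counts as a hit.

B: And the bond that goes?

A: The path starts with O1-C3 measuring 1.40 Å at the reactant end of the path, and the saddle point has O1-C3 measuring 1.78 Å at the transition state. The forecast of 1.90 Å for O1-C3 is 0.12 Å longer than the calculated value and counts as a hit. For the electronic structure, bond orders are Wiberg bond orders in the IAO basis and charges are IAO charges, at B3LYP-D3(BJ)/def2-SVP.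

B: What do the four bonds look like at the saddle point?

A: The two bonds at C3 show an N4-C3 bond order of 0.41 at the transition state and an O1-C3 bond order of 0.46. The two bonds at C7 show a C7-O1 bond order of 1.32 and a C7-N4 bond order of 1.49.

B: Where does the charge sit?

A: The reactant has O1 with a charge of -0.33 e at the reactant end of the path, and the saddle point has O1 with a charge of -0.43 e at the transition state. The reactant has N4 with a charge of -0.33 e at the reactant end of the path, and the saddle point has N4 with a charge of -0.28 e at the transition state. The reactant has C3 with a charge of 0.54 e at the reactant end of the path, and the saddle point has C3 with a charge of 0.50 e at the transition state.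

B: How far along the path does that place the saddle point?

A: N4-C3 has covered 38% of the way to its product bond order, and O1-C3 has covered 51% of the way to its product bond order. The two forming and breaking bonds have made 45% of their change in bond order on average. The saddle point has a synchronicity of 0.86 at the transition state. The blind forecast that the transition state would be central holds: the saddle point is central.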